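`O=C[c:4]1nc[cH:7][n:9][n:8]1.CC(C)(C=O)[C:6]#[CH:3]`

Note to self on this step, for later. Two bonds to make, C4-C3 and C7-C6, and two to break, C4-N8 and N9-C7, all in this reaction: `O=C[c:4]1nc[cH:7][n:9][n:8]1.CC(C)(C=O)[C:6]#[CH:3]>>CC(C)(C=O)[c:6]1[cH:7]cn[c:4](C=O)[cH:3]1.[N:9]#[N:8]`. The ring `O=C[c:4]1nc[cH:7][n:9][n:8]1` has six atoms, three of them nitrogen. C4 carries the formyl group and is bonded to N8, N8 is bonded to N9, and N9 is bonded to C7. On the other side of the ring, C4 and C7 are linked through one nitrogen and one further carbon. The alkyne `[CH:3]#[C:6]C(C)(C)C=O` has a terminal triple bond: C3 carries the hydrogen, and C6 carries a quaternary carbon with two methyl groups and a second formyl group. The drawn product `CC(C)(C=O)[c:6]1[cH:7]cn[c:4](C=O)[cH:3]1` has a six-membered ring with one nitrogen, and `[N:9]#[N:8]` is the second product. In the drawing C3 is now bonded to C4 and C6 to C7, with C4 still holding its formyl group, and the pair N8 and N9 has left as the dinitrogen.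

As drawn, from left to right, this step is a Diels-Alder reaction of a triazine or pyridazine with an alkyne in which dinitrogen leaves in the same kinetic step. From the saddle point the path followed at this level leads down to the aromatic ring and dinitrogen and passes the bicyclic adduct's geometry without stopping at a minimum.

Conventions for these notes: here the level is B3LYP-D3(BJ)/def2-SVP in the gas phase, energies are told in electronic energy and a barrier is measured from the complex of the two partners, save where something else is named. Also, the charges are IAO charges and the bond orders are of Wiberg's kind, in the IAO basis.

Take the distances C4-C3 and C7-C6, with the ring bonds C4-N8 and N9-C7 beside them: once 2% of the stretch of the path in which the bonds change lies behind, the electronic energy at B3LYP-D3(BJ)/def2-SVP in the gas phase has come to 19.6 kcal/mol above the complex of the two partners; C4-C3 measures 2.46 Å (bond order 0.09), C7-C6 measures 2.55 Å (0.08), C4-N8 measures 1.35 Å (1.35), N9-C7 measures 1.34 Å (1.42). Where does the transition state lie? 19% of the stretch of the path in which the bonds change lies before the transition state. How far have the four bonds moved at that saddle point? At the transition state the four forming and breaking bonds stand, on average, at 20% of their change in bond order; under 40% counts as early and over 60% as late, so it is early; the per cent of the stretch measures something else, the place on the way. How high is it? The calculation gives a barrier of 27.4 kcal/mol at B3LYP-D3(BJ)/def2-SVP in the gas phase, in electronic energy, above the complex of the two partners. Beside it stands a barrier of 28.0 kcal/mol at ωB97M-V/def2-TZVP//B3LYP-D3(BJ)/def2-SVP in the gas phase, in electronic energy, above the complex of the two partners.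

Do C4-C3 and C7-C6 change together or one after the other? Along the path C4-C3 and C7-C6 change together. How do they compare at the transition state? At the transition state, C4-C3 and C7-C6 are about equally far along. Where along the stretch does each of the new bonds stand at its midpoint? C4-C3 is half changed at 31% of the stretch of the path in which the bonds change, and C7-C6 is half changed at 34% of that stretch.

How do C4-N8 and N9-C7 stand against the new bonds? Along the path C4-C3 changes before C4-N8, and along the path N9-C7 lags behind C7-C6. And those two ring bonds, where are their midpoints? C4-N8 is half changed at 60% of the stretch of the path in which the bonds change, and N9-C7 is half changed at 65% of that stretch. And C4-N8 against N9-C7 at the transition state? At the transition state, C4-N8 and N9-C7 are about equally far along. In outline, the path runs in two stages through a single transition state, with no minimum between them.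

Now look at C4-N8 and N9-C7, with C4-C3 and C7-C6 beside them: once 76% of the stretch of the path in which the bonds change lies behind, the electronic energy at B3LYP-D3(BJ)/def2-SVP in the gas phase has come to 30.3 kcal/mol below the complex of the two partners; C4-C3 measures 1.46 Å (bond order 1.16), C7-C6 measures 1.46 Å (1.13), C4-N8 measures 1.97 Å (0.36), N9-C7 measures 1.81 Å (0.48). At 76% of that stretch the path is not yet at its end: the energy there lies 68.9 kcal/mol above the minimum at the product end of the path. The calculation gives a reaction energy of -99.2 kcal/mol at B3LYP-D3(BJ)/def2-SVP in the gas phase, in electronic energy, between the minima at the two ends of the path.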